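In `C[C:5](=[O:6])C[CH2:7][OH:2]` a ketone carbon, C5, bears a methyl group and the carbonyl oxygen O6. One methylene group links C5 to C7, the carbon of a primary alcohol. C7 holds the hydrogen H7 and the hydroxyl oxygen O2, and O2 holds H2. The product `C[CH:5]([OH:6])C[CH:7]=[O:2]` has the same chain of atoms with the two functions exchanged: C7 is now the carbon of an aldehyde and C5 that of a secondary alcohol. Written with labels, the step is `C[C:5](C[CH2:7][OH:2])=[O:6]>>C[CH:5](C[CH:7]=[O:2])[OH:6]`.

The drawn structures fix what has to change. H7 leaves its carbon and H2 leaves its oxygen: C7-H7 breaks and O2-H2 breaks. Both hydrogens arrive at the former carbonyl group: C5-H7 forms and O6-H2 forms. C7-O2 rises to a double bond, while C5-O6 drops to a single bond. Two hydrogens are thus handed across within one molecule, one from carbon to carbon and one from oxygen to oxygen. At the saddle point the reacting atoms form a ring of six atoms: C5, H7, C7, O2, H2 and O6.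

How high is the barrier for such a double transfer, and how does the aldehyde compare in energy with the ketone? For what comes next, energies are given in electronic energy at B3LYP-D3(BJ)/def2-SVP in the gas phase, unless something else is named, and a barrier is counted from the minimum at the reactant end of the path. The geometries of the saddle point and of the minima on both sides were optimised at B3LYP-D3(BJ)/def2-SVP, and the optimised structures yield a barrier of 57.2 kcal/mol in electronic energy above the minimum at the reactant end of the path at B3LYP-D3(BJ)/def2-SVP in the gas phase. For the two ends of the path the calculation finds a reaction energy of 4.1 kcal/mol in electronic energy between the minima at the two ends of the path at B3LYP-D3(BJ)/def2-SVP in the gas phase.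

A barrier is always a barrier at some level. What do the other levels give as single points on these geometries? The closest in name leaves out the dispersion term, and the result is a barrier of 57.7 kcal/mol in electronic energy above the minimum at the reactant end of the path at B3LYP/def2-SVP//B3LYP-D3(BJ)/def2-SVP in the gas phase, beside a reaction energy of 4.3 kcal/mol in electronic energy between the minima at the two ends of the path at B3LYP/def2-SVP//B3LYP-D3(BJ)/def2-SVP in the gas phase. As for the dispersion term itself, at B3LYP-D3(BJ)/def2-SVP, in electronic energy, the D3(BJ) dispersion term moves the barrier, counted from the minimum at the reactant end of the path, by 0.5 kcal/mol, which counts as about the same.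

Next comes M06-2X/def2-TZVP, with a barrier of 59.9 kcal/mol in electronic energy above the minimum at the reactant end of the path at M06-2X/def2-TZVP//B3LYP-D3(BJ)/def2-SVP in the gas phase and a reaction energy of 3.9 kcal/mol in electronic energy between the minima at the two ends of the path at M06-2X/def2-TZVP//B3LYP-D3(BJ)/def2-SVP in the gas phase. Set against the geometry's own level, in electronic energy in the gas phase, the change from B3LYP-D3(BJ)/def2-SVP to M06-2X/def2-TZVP//B3LYP-D3(BJ)/def2-SVP raises the barrier, counted from the minimum at the reactant end of the path, by 2.7 kcal/mol.

The remaining level is ωB97M-V/def2-TZVP, which delivers a barrier of 59.8 kcal/mol in electronic energy above the minimum at the reactant end of the path at ωB97M-V/def2-TZVP//B3LYP-D3(BJ)/def2-SVP in the gas phase and a reaction energy of 3.9 kcal/mol in electronic energy between the minima at the two ends of the path at ωB97M-V/def2-TZVP//B3LYP-D3(BJ)/def2-SVP in the gas phase. Here, in electronic energy in the gas phase, the change from B3LYP-D3(BJ)/def2-SVP to ωB97M-V/def2-TZVP//B3LYP-D3(BJ)/def2-SVP raises the barrier, counted from the minimum at the reactant end of the path, by 2.5 kcal/mol.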